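The question: which bonds have to be made and broken in `C[c:3]1[n:9][n:5][cH:6][n:8][n:2]1.COC(=O)O[CH:10]=[CH2:1]>>COC(=O)O[C@H:10]1[C@H:6]2[N:5]=[N:9][C@:3](C)([N:2]=[N:8]2)[CH2:1]1`, and what do two kinds of calculation give for the barrier of this step, set among the steps of its class? As drawn, from left to right, this step is a Diels-Alder reaction of an azine with an alkene.

Two bonds have to be made, C3-C1 and C6-C10, and no bond breaks outright; the other seven entries are changes of bond order among the ring and alkene atoms. The azine `C[c:3]1[n:9][n:5][cH:6][n:8][n:2]1` is a methyl-substituted tetrazine, a ring of six atoms running C3, N9, N5, C6, N8, N2, with its four nitrogens in two adjacent pairs and its two carbons opposite each other. C3 carries the methyl group and C6 carries a hydrogen. The alkene `[CH2:1]=[CH:10]OC(=O)OC` is vinyl methyl carbonate, and its double bond joins C10 and C1. C10 carries a hydrogen and the oxygen of the methyl carbonate group, and C1 is a methylene end with two hydrogens. As drawn, the methylene end C1 bonds to the methyl-bearing C3, and the oxygen-bearing C10 bonds to the hydrogen-bearing C6. C1-C10 drops to a single bond. In the ring, C3-N2, C3-N9, N5-C6 and N8-C6 each drop to a single bond, while N2-N8 and N9-N5 each rise to a double bond. The product `COC(=O)O[C@@H:10]1[CH2:1][C@:3]2(C)[N:9]=[N:5][C@H:6]1[N:8]=[N:2]2` is a bicycle with C3 and C6 as its bridgeheads, linked by three bridges of two atoms each: N2 and N8, N9 and N5, C1 and C10. C3 now bears the methyl group, two nitrogens and C1; C6 bears its hydrogen, two nitrogens and C10.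

On geometries from B3LYP-D3(BJ)/def2-SVP throughout: electronic energies in the gas phase, with barriers from the separated molecules. 14.5 kcal/mol at M06-2X/def2-TZVP, 14.8 kcal/mol at ωB97M-V/def2-TZVP: this step's barrier moves by +0.3 kcal/mol between the two. For that change the class's median is +0.3 kcal/mol over 221 steps computed alike; eight of ten lie between -0.1 kcal/mol and +0.6 kcal/mol; this step lies inside that span. A small median move, +0.3 kcal/mol: on a next step of this class computed alike allow for 0.4 kcal/mol around the barrier at M06-2X/def2-TZVP with the median added: so near the sum came to the barrier at ωB97M-V/def2-TZVP in eight of ten or more of these steps. On this step itself 14.5 kcal/mol with the median added gives 14.8 kcal/mol, 0.0 kcal/mol from the 14.8 kcal/mol at ωB97M-V/def2-TZVP: within that allowance.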